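`CC[N:1]=[N+:4]=[N-:8].c1coc(C[C:6]#[CH:2])n1`

Which bonds have to be made and broken here? You make N1-C6 and N8-C2 and break none outright, in the step as drawn: `CC[N:1]=[N+:4]=[N-:8].c1coc(C[C:6]#[CH:2])n1>>CC[n:1]1[n:4][n:8][cH:2][c:6]1Cc1ncco1`. As drawn, from left to right, this step is a 1,3-dipolar cycloaddition of an azide to an alkyne.

What stands on the left? One molecule is ethyl azide, a chain of three nitrogens with the ethyl group on N1. N1 is double-bonded to N4, and N4 is double-bonded to N8; N4 carries the formal plus charge and N8 the formal minus charge. Its partner is an alkyne with the triple bond C6-C2. C2 carries a hydrogen. C6 carries a methylene group, and that methylene is joined to an oxazole ring at the carbon between the ring oxygen and the ring nitrogen.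

And on the right? You find one molecule, a triazole: a ring of five atoms, three nitrogens and two carbons. The double bonds N1-N4 and N4-N8 and the triple bond C6-C2 of the left side appear on the right as bonds of this ring. The ethyl group on N1 and the methylene group on C6 stand on neighbouring ring atoms, and the hydrogen on C2 stands next to N8.

Only the level of the energy changes: the geometries are those of B3LYP-D3(BJ)/def2-SVP; each reaction energy is taken between the separate, relaxed molecules of the two sides; the comparison is of electronic energies in the gas phase. From B3LYP-D3(BJ)/def2-SVP to B3LYP-D3(BJ)/def2-TZVP this step's reaction energy goes from -78.5 kcal/mol to -69.8 kcal/mol; that is a shift of +8.7 kcal/mol. Over 427 counted steps of this class, the shift has its median at +8.2 kcal/mol; +7.1 kcal/mol to +9.3 kcal/mol holds eight of ten; among those counted, this step lies inside that span. With a further step of this class in hand, add 8.2 kcal/mol to the value at B3LYP-D3(BJ)/def2-SVP, and the result estimates its reaction energy at B3LYP-D3(BJ)/def2-TZVP, with a margin of 1.1 kcal/mol (how far the span above reaches from its median); the margin is on the shift between the two levels alone, not on how accurate either level is. Worked on this step, -78.5 kcal/mol plus 8.2 kcal/mol makes -70.3 kcal/mol; the value computed at B3LYP-D3(BJ)/def2-TZVP is -69.8 kcal/mol, 0.5 kcal/mol away, inside the margin.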